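`C1CC1/[CH:1]=[CH:3]/[CH:2]=[CH2:8].O=[N+]([O-])[C:7]#[C:4]C(F)(F)F`

Let us start with the ring of six atoms in which the bonds change: C1, C3, C2 and C8 come from one molecule, C7 and C4 from the other. We write the step on the board as drawn: `C1CC1/[CH:1]=[CH:3]/[CH:2]=[CH2:8].O=[N+]([O-])[C:7]#[C:4]C(F)(F)F>>O=[N+]([O-])[C:7]1=[C:4](C(F)(F)F)[C@@H:1](C2CC2)[CH:3]=[CH:2][CH2:8]1`. The cyclopropyl group stands on C1, the trifluoromethyl group on C4 and the nitro group on C7. Two bonds form, C8-C7 and C1-C4. C8-C2 and C3-C1 each drop to a single bond, C4-C7 drops from a triple to a double bond, and C2-C3 rises to a double bond. As drawn, from left to right, this step is a Diels-Alder reaction with an alkyne as the dienophile.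

Now we come to our questions. How high is the barrier of this step? Which kind of energy do we mean when we say "the barrier"? And from which starting point do we count it?

We need a convention before we write down any energy: unless something else is named, barriers are counted from the separated molecules and given in electronic energy, in the gas phase, at ωB97M-V/def2-TZVP//B3LYP-D3(BJ)/def2-SVP. For this saddle point, the calculation gives a barrier of 8.1 kcal/mol at ωB97M-V/def2-TZVP//B3LYP-D3(BJ)/def2-SVP in the gas phase, in electronic energy, above the separated molecules. Let us go through the kinds of energy one at a time. The next entry on the board is a barrier of 9.2 kcal/mol at ωB97M-V/def2-TZVP//B3LYP-D3(BJ)/def2-SVP in the gas phase, in electronic energy with zero-point energy, above the separated molecules. Beneath it we write a barrier of 8.8 kcal/mol at ωB97M-V/def2-TZVP//B3LYP-D3(BJ)/def2-SVP in the gas phase, in enthalpy, above the separated molecules. The following line holds a barrier of 23.1 kcal/mol at ωB97M-V/def2-TZVP//B3LYP-D3(BJ)/def2-SVP in the gas phase, in free energy (harmonic, 1 atm), above the separated molecules.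

The treatment of low modes after Grimme gives each vibration an entropy between that of a harmonic oscillator and that of a free rotor, nearer the rotor the softer the vibration, and it leaves zero-point energy and enthalpy harmonic. With that treatment, our saddle point has a barrier of 23.7 kcal/mol at ωB97M-V/def2-TZVP//B3LYP-D3(BJ)/def2-SVP in the gas phase, in free energy (low modes after Grimme, 1 atm), above the separated molecules. Then we turn to the standard state. Here the board gets a barrier of 21.3 kcal/mol at ωB97M-V/def2-TZVP//B3LYP-D3(BJ)/def2-SVP in the gas phase, in free energy (harmonic, 1 M), above the separated molecules. Its partner entry is a barrier of 21.8 kcal/mol at ωB97M-V/def2-TZVP//B3LYP-D3(BJ)/def2-SVP in the gas phase, in free energy (low modes after Grimme, 1 M), above the separated molecules.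

What about the starting point? The two molecules also form a complex, and that gives us a second zero. Counted from the complex of the two partners the barrier in electronic energy at B3LYP-D3(BJ)/def2-SVP in the gas phase is 5.9 kcal/mol higher than counted from the separated molecules. The depth of the complex is no sharp number here: in a double-zeta basis close partners borrow each other's basis functions, and that lowers both the complex and the transition state by a few kcal/mol against the separated molecules.

We now go back to the level of our opening number. There, the calculation places the saddle point at a barrier of 11.8 kcal/mol at ωB97M-V/def2-TZVP//B3LYP-D3(BJ)/def2-SVP in the gas phase, in electronic energy, above the complex of the two partners. In the column beside it, we enter a barrier of 15.0 kcal/mol at ωB97M-V/def2-TZVP//B3LYP-D3(BJ)/def2-SVP in the gas phase, in free energy (harmonic, 1 M), above the complex of the two partners.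

Where does the step lead? The step shows a -78.4 kcal/mol reaction energy at B3LYP-D3(BJ)/def2-SVP in the gas phase, in electronic energy, between the minima at the two ends of the path. The step has a -80.5 kcal/mol reaction energy at ωB97M-V/def2-TZVP//B3LYP-D3(BJ)/def2-SVP in the gas phase, in electronic energy, between the minima at the two ends of the path.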